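Which end of this alkyne goes to which end of the nitrone, and how high is the barrier each way?

Let us start with what is drawn. The nitrone is `C=C/[CH:2]=[N+:1](/C)[O-:4]`. C2 carries a vinyl group and is double-bonded to N1. N1 carries a methyl group and is bonded to O4, with the formal positive charge on N1 and the formal negative charge on O4. The alkyne is `CC(=O)N(C)C[C:5]#[CH:9]`. C9 is the terminal carbon of the triple bond and carries a hydrogen. C5 carries a methylene group, and that methylene is joined to the nitrogen of an amide, which also bears a methyl and an acetyl group.

C2 and O4 must each find a carbon of the triple bond, and there are two ways to pair them. The substituted carbon at oxygen path is `C=C/[CH:2]=[N+:1](/C)[O-:4].CC(=O)N(C)C[C:5]#[CH:9]>>C=C[C@@H:2]1[N:1](C)[O:4][C:5](CN(C)C(C)=O)=[CH:9]1`: C2-C9 forms, O4-C5 forms, and the product is `C=C[C@H:2]1[CH:9]=[C:5](CN(C)C(C)=O)[O:4][N:1]1C`. The substituted carbon at carbon path swaps the pairing: C2-C5 forms, O4-C9 forms, and the product is `C=C[C@@H:2]1[C:5](CN(C)C(C)=O)=[CH:9][O:4][N:1]1C`. Each product holds a drawn ring of five atoms: C2, N1, O4 and the two alkyne carbons. In each, C2-N1 drops to a single bond and C5-C9 drops from a triple to a double bond.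

What should one expect from the structures alone? The forecaster reasoned that the amide would act on the triple bond only weakly, one saturated carbon away. The forecaster thought that the nitrone itself should then decide the pairing. The forecaster reasoned that C2 would be the more encumbered end of the nitrone. The forecaster argued that C9 would be the open terminus for C2 to reach. C5 was thought to be better at carrying developing positive character when O4 attacked it. The forecaster thought that forming C2-C5 would press the methylene and its amide against the vinyl group and the methyl on N1. The forecaster expected that the substituted carbon at oxygen path would have the lower barrier, and it expected a clear gap between the two barriers.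

Unless the sentence names something else, read every energy as electronic energy at ωB97M-V/def2-TZVP on geometries from B3LYP-D3(BJ)/def2-SVP in the gas phase and every barrier as measured from the separated molecules. The blind forecast that the substituted carbon at oxygen path would have the lower barrier holds: the barrier in electronic energy above the separated molecules at ωB97M-V/def2-TZVP//B3LYP-D3(BJ)/def2-SVP in the gas phase on the substituted carbon at oxygen path, 11.6 kcal/mol, is lower than that on the substituted carbon at carbon path, 12.8 kcal/mol. Turning to the size, the blind forecast of 2.0 kcal/mol for the gap by which the substituted carbon at oxygen path would lie below the other, both barriers taken in electronic energy above the separated molecules at ωB97M-V/def2-TZVP//B3LYP-D3(BJ)/def2-SVP in the gas phase, came out 0.8 kcal/mol too large, which counts as a hit.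

In the calculation, the barrier in electronic energy above the separated molecules at ωB97M-V/def2-TZVP//B3LYP-D3(BJ)/def2-SVP in the gas phase of the substituted carbon at carbon path lies 1.2 kcal/mol above that of the substituted carbon at oxygen path, and the substituted carbon at oxygen path is favoured over the substituted carbon at carbon path, of the paths computed.

And the products at the end of each path? The reaction energy in electronic energy between the separate, relaxed molecules of the two sides at ωB97M-V/def2-TZVP//B3LYP-D3(BJ)/def2-SVP in the gas phase on the substituted carbon at oxygen path, -48.7 kcal/mol, and that on the substituted carbon at carbon path, -47.9 kcal/mol, are about the same.

Now look at the transition states, where the reacting atoms form a ring of five atoms on each path. For what comes next, the bond orders are of Wiberg's kind, in the IAO basis and the charges are IAO charges, at B3LYP-D3(BJ)/def2-SVP. The transition state is early in both paths. The two paths are about the same in the mean share of their change in bond order that the two forming bonds have made, the charge on C2 and the synchronicity, all at the transition state. Of the forming bonds, O4-C9 and C2-C5 are about equally far along at the transition state of the substituted carbon at carbon path.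

What differs between the two saddle points is how the charge is spread over the atoms that bond. Begin at the oxygen: the charge on O4 at the transition state of the substituted carbon at carbon path, -0.40 e, is more positive than that at the transition state of the substituted carbon at oxygen path, -0.44 e. Then go to the alkyne carbons. The structure on the substituted carbon at oxygen path has a charge of -0.28 e on C9 at the transition state of the substituted carbon at oxygen path and a charge of 0.01 e on C5. The structure on the substituted carbon at carbon path has a charge of -0.12 e on C5 at the transition state of the substituted carbon at carbon path and a charge of -0.15 e on C9.

A final comparison concerns the two barriers once again: the barrier in electronic energy above the separated molecules at B3LYP-D3(BJ)/def2-SVP in the gas phase on the substituted carbon at oxygen path, 8.1 kcal/mol, and that on the substituted carbon at carbon path, 8.8 kcal/mol, are about the same.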